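As a synthetic chemist, I take the reaction as drawn: `O=[N+]([O-])c1ccc(-c2ccc(-[c:9]3[o:3][c:4](=O)[s:8][n:1]3)o2)cc1>>O=[C:4]=[O:3].O=[N+]([O-])c1ccc(-c2ccc([C:9]#[N+:1][S-:8])o2)cc1`. Start with what sits on the reacting atoms. C9 carries a furan ring, joined through the furan carbon that stands next to the furan oxygen. The other carbon next to that oxygen bears a benzene ring, and the benzene ring has a nitro group para to the furan. C4 carries a carbonyl oxygen, and its two ring neighbours are O3 and S8. O3 links C9 to C4 and carries nothing else. S8 links C4 to N1 and N1 closes the ring back to C9, and neither of these two atoms has a substituent of its own. The starting material, `O=c1oc(-c2ccc(-c3ccc([N+](=O)[O-])cc3)o2)ns1`, is a five-membered heterocycle with two carbons, one oxygen, one sulfur and one nitrogen in the ring, and all the decoration on it comes down to the carbonyl oxygen and the furan arm.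

As drawn, from left to right, this step is a loss of carbon dioxide from a 1,3,4-oxathiazol-2-one to a nitrile sulfide.

Now walk round the ring and see what has to change to get from one side of the arrow to the other. Two ring bonds break: C9-O3 and S8-C4. One starting molecule gives two products. The small one is `O=[C:4]=[O:3]`: C4 leaves with its carbonyl oxygen and with O3, and C4-O3 rises to a double bond. The other product is `O=[N+]([O-])c1ccc(-c2ccc([C:9]#[N+:1][S-:8])o2)cc1`, which keeps the furan arm on C9 and ends in a chain of C9, N1 and S8. In that chain C9-N1 is drawn as a triple bond, with a formal positive charge on N1 and a formal negative charge on S8. The link between sulfur and nitrogen stays in place, and so does the single bond from C9 to the furan. The furan, the benzene ring and the nitro group come through the step as drawn with their bonds unchanged. How far have C9-O3 and S8-C4 come at the saddle point, and where does this step stand among its kind?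

At B3LYP-D3(BJ)/def2-SVP in the gas phase: electronic energies, counted from the minimum at the reactant end of the path; a bond's progress is the share made of its change in Wiberg bond order between the path's two ends. The barrier comes to 35.7 kcal/mol, the reaction energy to +7.7 kcal/mol. At the saddle point C9-O3 measures 2.02 Å (bond order 0.28) and S8-C4 measures 2.24 Å (bond order 0.50). At the saddle point the two breaking bonds have come 62% of their way on the mean; its class, 44 steps computed alike, has a median of 62%, with eight of ten from 61% to 63%: this step lies at that median. Halved at the median of their reaction energies, +8.6 kcal/mol, these steps show a median of 62% at the saddle points of the less uphill half and of 62% in the other half: within a point of each other: in this class the two halves do not part; this step is of the less uphill half. Three classes computed alike, in the order of their median reaction energies, each with that median and with the median of how far the bonds have come at its saddle points: a 1,3-dipolar cycloaddition of an azimine to an alkyne, 158 steps: -51.5 kcal/mol, 30%; a transfer of two hydrogens from an amine borane to an imine, 36 steps: -19.1 kcal/mol, 38%; this step's class, 44 steps: +8.6 kcal/mol, 62%. Of every 100 steps of this step's class 100 have the bond in C9-O3's place further along at the saddle point, 0 the one in S8-C4's place, and in 0 the two are level or no call can be made; in this step C9-O3 is the further along. Eight of ten or more of the steps of this step's class keep within one point of its median; allow for as much on a next step of the class. With the geometries unchanged, a better level, ωB97M-V/def2-TZVP, gives this step a barrier of 44.3 kcal/mol and a reaction energy of +18.3 kcal/mol. At ωB97M-V/def2-TZVP the median reaction energy for this step's class would be about +18 kcal/mol in place of +8.6 kcal/mol.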